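The ethyl member: `CC[C@@H]1[C@@H]([N+](=O)[O-])[C@H:2]2[CH:7]=[N:3][C@:5]1(C)[N:8]=[N:1]2>>CC[C@@H]1[C@@H]([N+](=O)[O-])[CH:2]=[CH:7][N:3]=[C:5]1C.[N:1]#[N:8]`

The isopropyl member: `CC(C)[C@H]1[C@H]([N+](=O)[O-])[C@@H:2]2[CH:7]=[N:3][C@@:5]1(C)[N:8]=[N:1]2>>CC(C)[C@H]1[C@H]([N+](=O)[O-])[CH:2]=[CH:7][N:3]=[C:5]1C.[N:1]#[N:8]`

Read from left to right, both reactions drawn here are of one class: each is a retro-Diels-Alder loss of dinitrogen from the bridged adduct of an azine and an alkene or allene.

Same in the ethyl member and the isopropyl member: the reactant is a bridged bicycle, two bridgehead carbons tied by three bridges of two atoms each, and each of its rings is six-membered. The bridgeheads are C2 and C5. One bridge is C7 and N3, drawn with a double bond, C7 on C2 and N3 on C5. The next is N1 and N8, also drawn with a double bond, N1 on C2 and N8 on C5. The third is a pair of unlabelled ring carbons: the one on C2 carries the nitro group, the one on C5 carries the group that varies. C5 itself has a methyl group.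

The bond changes are the same for both. C5-N8 and N1-C2 break, and no bond forms between atoms that were apart. N8-N1 becomes a triple bond. C5-N3 rises to a double bond, C2-C7 rises to a double bond, and C7-N3 drops to a single bond.

The one change: the ethyl member has an ethyl group on that ring carbon, the isopropyl member an isopropyl group. The carbon bearing it is next to C5, an atom that loses a bond.

Each member gives dinitrogen and a single six-membered ring with one nitrogen in it, the nitro group and the varied group still on neighbouring ring carbons.

The barriers are given in electronic energy, in the gas phase; a barrier means, for both members, the height above the reactant at its lowest located minimum; no lower barrier is named where the two lie within 1.0 kcal/mol; no structure is optimised anew for either level: the geometries are those of B3LYP-D3(BJ)/def2-SVP.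

For the ethyl member the barrier at B3LYP/def2-SVP is 5.3 kcal/mol, for the isopropyl member it is 6.4 kcal/mol, a gap of 1.1 kcal/mol with the ethyl member as the lower.

At B3LYP-D3(BJ)/def2-SVP, the ethyl member has a barrier of 6.3 kcal/mol and the isopropyl member one of 6.7 kcal/mol; the gap, 0.4 kcal/mol, is too close to call.

From B3LYP/def2-SVP to B3LYP-D3(BJ)/def2-SVP the ethyl member's barrier moves by +1.0 kcal/mol and the isopropyl member's by +0.3 kcal/mol: the gap (the isopropyl member's barrier less the ethyl member's) goes from +1.1 kcal/mol to +0.4 kcal/mol and so moves by 0.7 kcal/mol.

Over 416 counted pairs, made of 385 reactions of this class, the median size of a barrier's move is 0.3 kcal/mol, that of a gap's move 0.1 kcal/mol; 0.3 kcal/mol or less is the move of eight gaps in ten; of the 70 pairs with a called gap at B3LYP/def2-SVP the order is the same at B3LYP-D3(BJ)/def2-SVP for 51, the other way round for none and too close to call for 19; this pair is one of those counted.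

As for a further pair of this class, the gap at B3LYP/def2-SVP carries over to B3LYP-D3(BJ)/def2-SVP as it is, within 0.3 kcal/mol in eight cases of ten; a single barrier is another matter: its median move, 0.3 kcal/mol, is at least twice the gap's, 0.1 kcal/mol; the 0.3 kcal/mol comes from the spread of the gaps' moves and says nothing of the error of either level.

The gap of this pair moves by 0.7 kcal/mol, which lies beyond the 0.3 kcal/mol that covers eight cases of ten; the pair's order, called at B3LYP/def2-SVP, comes too close to call at B3LYP-D3(BJ)/def2-SVP.

How often such an estimate holds was counted on some computed cases of the class; for further cases it may hold less often.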